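What can be read from this drawing alone: `COC(=O)[c:11]1[n:1][n:4][cH:6][n:8][n:3]1.CCO[C:10]#[CH:7]>>CCO[C:10]1=[CH:7][C@@H:6]2[N:4]=[N:1][C@@:11]1(C(=O)OC)[N:3]=[N:8]2`? The forecaster's first thought was that the ring would be the electron-poor four-atom component and that the alkyne would be the electron-rich two-atom component. The step drawn here, read from left to right, is a Diels-Alder reaction of an azine with an alkyne. Partner A is `COC(=O)[c:11]1[n:1][n:4][cH:6][n:8][n:3]1`, which bears N1, N3, N4, C6, N8 and C11, and partner B is `[CH:7]#[C:10]OCC`, which bears C7 and C10. Before any reasoning about energy, the drawing itself has to be read. The ring of partner A has six atoms, four of them nitrogen. C11 carries the ester group and C6 a hydrogen. In partner B the ethoxy group stands on C10 and a hydrogen on C7. Two bonds form as drawn, C11-C10 and C6-C7, and the triple bond C10-C7 is drawn double in the product.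

Which end of the alkyne should attack with more force? The forecaster reasoned that the ester group and the four ring nitrogens would make the ring carbons strongly electron-poor. It reasoned that the ethoxy group would push electron density onto C7 and that C7 would be the nucleophilic end. The link from C7 to C6 should then be the dominant interaction, and that bond should be the shorter of the pair at the transition state. The forecaster argued that C11-C10 would lag because both of its carbons carried substituents and C10 was the less nucleophilic alkyne carbon. How high should the climb be? The forecaster judged that well-matched partners and a strongly downhill step would hold the barrier down. It concluded that the transition state would lie early on the path, with one bond still long.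

That is what the structures alone can offer. Each claim now needs its own number, and a length means little without a yardstick. The product structure supplies one, with C11-C10 at 1.51 Å at the product end of the path and C6-C7 at 1.48 Å. Turning to the saddle point, the optimised structure has C11-C10 at 2.67 Å at the transition state. The forecast of 2.55 Å for C11-C10 is 0.12 Å shorter than the calculated value and counts as a hit. The other new bond is the one to test now, and the calculation has C6-C7 at 1.96 Å. The forecast of 2.15 Å for C6-C7 is 0.19 Å longer than the calculated value.

Lengths alone leave open how much bonding has actually developed at those distances, and for that a second measure is needed. By bond order is meant the Wiberg bond order in the IAO basis, by charge the IAO charge. The saddle point carries C11-C10 with a bond order of 0.12 at the transition state and C6-C7 with a bond order of 0.46. What of the bonds that the drawing changes inside the ring? In the product N1-N4 and N3-N8 are drawn double, while C11-N1, C11-N3, N4-C6 and N8-C6 are drawn single. The two nitrogen-nitrogen links stand at N3-N8 with a bond order of 1.56 at the transition state and N1-N4 with a bond order of 1.57. On the side of the ester group the ring has C11-N3 with a bond order of 1.31 and C11-N1 with a bond order of 1.29. On the opposite side it has N8-C6 with a bond order of 1.19 and N4-C6 with a bond order of 1.20. The alkyne unit shows C10-C7 with a bond order of 2.29.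

How far along the way does all this stand? C11-C10 has covered 12% of the way to its product bond order, and C6-C7 has covered 44% of the way to its product bond order. The two forming bonds have made 28% of their change in bond order on average. The blind forecast that the transition state would be early holds: the transition state is early. Does the path pause anywhere on its way? The path runs in one stage. Has any charge crossed between the partners by that point? Partner A has taken up 0.27 e of charge at the transition state, and partner B has given up 0.27 e of charge at the transition state.

Only the energies remain, and they need a stated convention. Unless the sentence names something else, read every energy as electronic energy at B3LYP-D3(BJ)/def2-SVP in the gas phase and every barrier as measured from the separated molecules. Where does the path end? The two sides differ by a reaction energy that comes to -49.5 kcal/mol between the separate, relaxed molecules of the two sides, in electronic energy at B3LYP-D3(BJ)/def2-SVP in the gas phase. And what does it take to reach the saddle point? The account opens with 19.2 kcal/mol of electronic energy to distort partner A into its transition-state shape at B3LYP-D3(BJ)/def2-SVP in the gas phase. Beside it stands 10.9 kcal/mol of electronic energy to distort partner B into its transition-state shape at B3LYP-D3(BJ)/def2-SVP in the gas phase. Against these two costs the partners have an electronic interaction energy of -25.9 kcal/mol between the two distorted partners at the transition state at B3LYP-D3(BJ)/def2-SVP in the gas phase. The 19.2 kcal/mol of electronic energy to distort partner A, the 10.9 kcal/mol of electronic energy to distort partner B and the electronic interaction energy of -25.9 kcal/mol between them add up to the barrier of 4.2 kcal/mol in electronic energy above the separated molecules at B3LYP-D3(BJ)/def2-SVP in the gas phase. The blind forecast of 11.0 kcal/mol for the barrier in electronic energy above the separated molecules at B3LYP-D3(BJ)/def2-SVP in the gas phase lies 6.8 kcal/mol over the calculated value. With the geometries unchanged, a better level, ωB97M-V/def2-TZVP, gives this step a barrier of 11.9 kcal/mol.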